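`Br[C:5]#[N+:6][O-:3].CO/[CH:9]=[CH:1]\C`

Let us draw the ring in which everything happens: five atoms, C5, N6 and O3 from one partner, C9 and C1 from the other. The three-atom partner is `Br[C:5]#[N+:6][O-:3]`, a linear unit with bromine on C5, a formal positive charge on N6 and a formal negative charge on O3. The two-atom partner is `CO/[CH:9]=[CH:1]\C`, an alkene that carries a methoxy group on C9 and a methyl group on C1. The product we are heading for is `CO[C@@H:9]1[O:3][N:6]=[C:5](Br)[C@@H:1]1C`, a five-membered ring in which C9 still bears its methoxy group and C1 its methyl group.

Now we mark the bonds. C5-C1 forms, and O3-C9 forms; those are the two new bonds that close the ring. As drawn, the triple bond C5-N6 becomes a double bond, and C1-C9 drops to a single bond. The formal charges on N6 and O3 are gone in the product.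

What do we want to know as we walk from one end to the other? Where on the path does the transition state lie, and how high is it? And do the two new bonds change together, or one after the other?

Two conventions go up on the board, so that every number has a meaning. For the bonding, by bond order is meant the Wiberg bond order in the IAO basis, by charge the IAO charge. For the energies, unless something else is named, an energy here is an electronic energy at B3LYP-D3(BJ)/def2-SVP in the gas phase, and a barrier is counted from the complex of the two partners.

We start at the reactant end and look at the two gaps that have to close, carbon to carbon on one side of the ring and oxygen to carbon on the other. In the calculation, at 2% of the stretch of the path in which the bonds change the electronic energy at B3LYP-D3(BJ)/def2-SVP in the gas phase is 6.2 kcal/mol above the complex of the two partners, with C5-C1 at 2.60 Å (bond order 0.07), O3-C9 at 2.81 Å (0.04).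

Next we look for the top of the profile. As for its place, the transition state comes at 21% of the stretch of the path in which the bonds change. The height of that saddle point comes out as an 8.9 kcal/mol barrier in electronic energy above the complex of the two partners at B3LYP-D3(BJ)/def2-SVP in the gas phase. A single-point energy on the same geometries gives a 13.3 kcal/mol barrier in electronic energy above the complex of the two partners at ωB97M-V/def2-TZVP//B3LYP-D3(BJ)/def2-SVP in the gas phase.

With the top located, we turn to the question of sequence, and here we let the computed bond orders along the whole path speak. Each new bond has a place where its change reaches the midpoint. For the carbon-carbon bond, C5-C1 is half changed at 37% of the stretch of the path in which the bonds change. For the oxygen-carbon bond, O3-C9 is half changed at 61% of that stretch. Read over the full stretch, along the path C5-C1 changes before O3-C9. Whether that makes for separate episodes is a question of its own, and the computed profile settles it: along the path the bonds change in one stage.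

What remains is the product end. There we look at the same two contacts again, now as ring bonds, and at the energy of the closing ring. On the product side, at 97% of the stretch of the path in which the bonds change the electronic energy at B3LYP-D3(BJ)/def2-SVP in the gas phase is 41.4 kcal/mol below the complex of the two partners, with C5-C1 at 1.53 Å (bond order 0.97), O3-C9 at 1.63 Å (0.79).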